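On seeing `CC[C:3]#[N+:7][CH2-:2].C[C:4]#[C:5]C(F)(F)F>>CC[C:3]1=[N:7][CH2:2][C:5](C(F)(F)F)=[C:4]1C`, the forecaster thought that the carbanion-like end at C2 should be strongly nucleophilic. As drawn, from left to right, this step is a 1,3-dipolar cycloaddition of a nitrile ylide to an alkyne. In the drawing, partner A is `[CH2-:2][N+:7]#[C:3]CC`, which bears C2, C3 and N7, and partner B is `C[C:4]#[C:5]C(F)(F)F`, which bears C4 and C5. Partner A joins C2 to N7 and N7 to C3, with an ethyl group on C3 and formal charges of opposite sign on N7 and C2. Partner B has a methyl group on C4, a trifluoromethyl group on C5 and a triple bond between those two carbons. Two bonds form, C3-C4 and C2-C5, and C4-C5 and C3-N7 each drop to a double bond. C2, the methylene end, meets C5, the carbon bearing the trifluoromethyl group; C3, the carbon bearing the ethyl group, meets C4, the carbon bearing the methyl group. The drawn product has a ring of five atoms, and it keeps the ethyl, methyl and trifluoromethyl groups as substituents.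

The forecaster reasoned that partner A should have a high-lying frontier orbital. The trifluoromethyl group was thought to drain electron density from the triple bond and to lower its accepting orbital. The methyl group was thought to donate only weakly. The ethyl group was thought to raise the energy of the dipole slightly and to help further. The forecaster expected a nucleophilic dipole and an acceptor alkyne to react readily from their complex. The forecaster reasoned that the two ends of partner A were so different in character that the two new bonds should differ clearly in length at the transition state. C2 was thought to carry most of the nucleophilic character, which is probably mistaken, as the more nucleophilic end of such a nitrile ylide is usually the nitrile carbon, C3. On the forecaster's premise, C2-C5 should be the shorter forming bond. C3-C4 should be the longer one. The forecaster judged that a readily reacting pair closing a ring with much energy released should reach an early transition state. Both partners should then still be close to their free geometries.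

The calculation can now speak to each of these points. For the energies, the level is ωB97M-V/def2-TZVP//B3LYP-D3(BJ)/def2-SVP in the gas phase, the energies are given in electronic energy and a barrier is counted from the complex of the two partners, unless something else is named. Over the whole step the calculation finds a -95.9 kcal/mol reaction energy at ωB97M-V/def2-TZVP//B3LYP-D3(BJ)/def2-SVP in the gas phase, in electronic energy, between the minima at the two ends of the path. How much does a surrounding medium matter for the climb? Going from the gas phase to the SMD (solvation model based on density) continuum model of acetonitrile at B3LYP-D3(BJ)/def2-SVP, in electronic energy, moves the barrier, counted from the complex of the two partners, by 0.2 kcal/mol: the two values count as about the same. A second medium makes the same test: going from the gas phase to the SMD (solvation model based on density) continuum model of toluene at B3LYP-D3(BJ)/def2-SVP, in electronic energy, moves the barrier, counted from the complex of the two partners, by 0.2 kcal/mol: the two values count as about the same. How high, then, is the climb from the complex to the transition state? Level after level on the same structures (the saddle point and the minima on both sides, from B3LYP-D3(BJ)/def2-SVP), the barrier in electronic energy above the complex of the two partners in the gas phase reads 6.5 kcal/mol at B3LYP-D3(BJ)/def2-SVP, 8.0 kcal/mol at B3LYP/6-31G(d), 5.4 kcal/mol at PBE0-D3(BJ)/def2-SVP, 8.0 kcal/mol at ωB97X-D/6-311+G(d,p) and 7.7 kcal/mol at ωB97M-V/def2-TZVP. The blind forecast of 10.0 kcal/mol for the barrier in electronic energy above the complex of the two partners at ωB97M-V/def2-TZVP//B3LYP-D3(BJ)/def2-SVP in the gas phase was 2.3 kcal/mol too high.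

The geometry of the transition state comes next, one forming bond at a time. The optimised structure has C3-C4 measuring 2.49 Å at the transition state. The forecast of 2.50 Å for C3-C4 was 0.01 Å too long, which counts as a hit. The other new bond appears in the same structure as C2-C5 measuring 2.54 Å. The forecast of 2.22 Å for C2-C5 was 0.32 Å too short. Set side by side, C2-C5 at the transition state, 2.54 Å, is longer than C3-C4, 2.49 Å. The product end of the path has C3-C4 measuring 1.49 Å at the product end of the path and C2-C5 measuring 1.51 Å.

Where do the frontier orbitals of the two partners stand? Among them the calculation places the HOMO of partner A at -5.3 eV at B3LYP-D3(BJ)/def2-SVP and the LUMO of partner B at 0.1 eV at B3LYP-D3(BJ)/def2-SVP. As for the two possible pairings, the gap from the HOMO of partner B to the LUMO of partner A at B3LYP-D3(BJ)/def2-SVP, 8.1 eV, is larger than the gap from the HOMO of partner A to the LUMO of partner B at B3LYP-D3(BJ)/def2-SVP, 5.4 eV.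

The next question is how much charge has crossed between the partners, and how far the bonds have come. Bond orders are Wiberg bond orders in the IAO basis and charges are IAO charges, at B3LYP-D3(BJ)/def2-SVP. In this description, partner A has given up 0.15 e of charge at the transition state, and partner B has taken up 0.15 e of charge at the transition state. As for the course of the step, the path has a single stage. The computed transition state carries C3-C4 with a bond order of 0.18 at the transition state and C2-C5 with a bond order of 0.16. Alongside them it holds C4-C5 with a bond order of 2.57 and C2-N7 with a bond order of 1.50. Expressed as progress, C3-C4 has made 17% of its change in bond order, and C2-C5 has made 16% of its change in bond order. On average the two forming bonds stand at 16% of their change in bond order. On the relative progress of the pair, at the transition state, C3-C4 and C2-C5 are about equally far along. The blind forecast that the transition state would be early holds: the transition state is early.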